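In `O=[C:2]1[CH2:9][CH:4]=[CH:7][CH2:5][O:8]1>>O=[C:2]=[O:8].[CH2:9]=[CH:4][CH:7]=[CH2:5]`, C9-C2 and C5-O8 break, while C9-C4, C7-C5 and O8-C2 each rise to a double bond and C4-C7 drops to a single bond. As drawn, from left to right, this step is a retro-hetero-Diels-Alder loss of carbon dioxide from a 3,6-dihydro-2-pyranone to a diene. The reactant `O=[C:2]1[CH2:9][CH:4]=[CH:7][CH2:5][O:8]1` is a six-membered ring of five carbon atoms and one oxygen atom, and read around the ring the atoms run C2, C9, C4, C7, C5, O8. C2 is the carbonyl carbon of a cyclic ester: it carries the unlabelled exocyclic oxygen and is bonded to the ring oxygen O8 and to the methylene carbon C9. O8 is singly bonded to C2 and to C5, and it is the ring oxygen of the ester group. C9 and C5 are both methylene carbons, each with two hydrogens, and each stands beside one end of the ring alkene. C4 and C7 form that alkene, and each carries one hydrogen. No substituent sits on any ring atom. Both bonds that break start from these methylene carbons: C9 is bonded to the carbonyl carbon and C5 to the ring oxygen. No hydrogen changes its carbon in this step: C9 and C5 keep two each, C4 and C7 one each. The products are carbon dioxide `O=[C:2]=[O:8]`, where C2 bears two double bonds to oxygen, and the open-chain diene `[CH2:9]=[CH:4][CH:7]=[CH2:5]`, with C9 and C5 as its methylene ends. Electronic energies in the gas phase, barriers from the reactant at its lowest located minimum; both levels on geometries from B3LYP-D3(BJ)/def2-SVP. This step's barrier is 40.3 kcal/mol at B3LYP-D3(BJ)/def2-SVP and 45.4 kcal/mol at ωB97M-V/def2-TZVP: it moves by +5.1 kcal/mol. Eight of ten of the 476 steps of its class computed alike show a move between +4.9 kcal/mol and +7.3 kcal/mol, with a median of +5.8 kcal/mol: this step lies inside that span. What to allow for on a next step of this class computed alike: 1.5 kcal/mol around the barrier at B3LYP-D3(BJ)/def2-SVP with the class's median added, as in eight of ten or more of these steps. On this step itself 40.3 kcal/mol with the median added gives 46.1 kcal/mol, 0.7 kcal/mol from the 45.4 kcal/mol at ωB97M-V/def2-TZVP: within that allowance.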